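`C[N:1]=[N+:3]=[N-:9].c1coc([C:7]#[CH:5])n1`

I start with the ring in which the bonds change: five atoms, N1, N3, N9, C7 and C5. Here is the step as drawn: `C[N:1]=[N+:3]=[N-:9].c1coc([C:7]#[CH:5])n1>>C[n:1]1[n:3][n:9][c:7](-c2ncco2)[cH:5]1`. As drawn, from left to right, this step is a 1,3-dipolar cycloaddition of an azide to an alkyne.

I read the structures atom by atom. N1 bears the methyl group and stands at one end of the azide chain. N3 is the middle nitrogen, with the formal positive charge. N9 is the other end, with the formal negative charge. C5 bears the hydrogen of the alkyne. C7 bears the oxazole ring. Two bonds form: N1-C5 and N9-C7. That closes the new ring, and in the product C5 stands between N1 and C7. No atom leaves. The product holds every atom of both partners.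

Now my questions. How high is the barrier of this one saddle point? From which starting point do I count it? What does it read at each level on the same structures? What does a continuum medium do to it? Where does the step end?

I need an energy now, and I fix the terms for it. Unless something else is named, an energy here is an electronic energy at ωB97M-V/def2-TZVP on geometries from B3LYP-D3(BJ)/def2-SVP in the gas phase and a barrier is counted from the separated molecules. The calculation gives a barrier of 18.5 kcal/mol above the separated molecules, in electronic energy at ωB97M-V/def2-TZVP//B3LYP-D3(BJ)/def2-SVP in the gas phase. I hold on to that as my reference.

Next, the starting point. Two partners give me two zeros. One is the pair of separated molecules. The other is the complex that they form. From that complex, the same saddle point stands at a barrier of 22.9 kcal/mol above the complex of the two partners, in electronic energy at ωB97M-V/def2-TZVP//B3LYP-D3(BJ)/def2-SVP in the gas phase. How far apart do the two zeros lie at the level of the geometries? Counted from the complex of the two partners the barrier in electronic energy at B3LYP-D3(BJ)/def2-SVP in the gas phase is 6.6 kcal/mol higher than counted from the separated molecules. One caution: in a basis of this size each partner borrows the other's basis functions once the two are close, which lowers the complex and the transition state by a few kcal/mol against the separated molecules (basis-set superposition).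

Now the level of theory. I keep the structures and change the method. Level after level on the same structures (the saddle point and the minima on both sides, from B3LYP-D3(BJ)/def2-SVP), the barrier in electronic energy above the separated molecules in the gas phase reads 13.6 kcal/mol at B3LYP-D3(BJ)/def2-SVP, 17.2 kcal/mol at B3LYP-D3(BJ)/def2-TZVP, 18.3 kcal/mol at M06-2X/6-311+G(d,p), 20.8 kcal/mol at M06-2X/def2-TZVP and 18.5 kcal/mol at ωB97M-V/def2-TZVP. I take the shifts against the level of the geometries, one at a time. To begin with, in electronic energy in the gas phase, the change from B3LYP-D3(BJ)/def2-SVP to B3LYP-D3(BJ)/def2-TZVP//B3LYP-D3(BJ)/def2-SVP raises the barrier, counted from the separated molecules, by 3.6 kcal/mol. Then, in electronic energy in the gas phase, the change from B3LYP-D3(BJ)/def2-SVP to M06-2X/6-311+G(d,p)//B3LYP-D3(BJ)/def2-SVP raises the barrier, counted from the separated molecules, by 4.7 kcal/mol. Last, in electronic energy in the gas phase, the change from B3LYP-D3(BJ)/def2-SVP to M06-2X/def2-TZVP//B3LYP-D3(BJ)/def2-SVP raises the barrier, counted from the separated molecules, by 7.2 kcal/mol.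

The media come at the end. I take one medium with its two models. At B3LYP-D3(BJ)/def2-SVP, in electronic energy, a conductor-like polarizable continuum model of acetonitrile in place of the gas phase moves the barrier, counted from the separated molecules, by 0.6 kcal/mol: the two values count as about the same. Then, at B3LYP-D3(BJ)/def2-SVP, in electronic energy, the SMD (solvation model based on density) continuum model of acetonitrile in place of the gas phase moves the barrier, counted from the separated molecules, by 0.5 kcal/mol: the two values count as about the same. I turn to the second medium, again with two models. At B3LYP-D3(BJ)/def2-SVP, in electronic energy, a conductor-like polarizable continuum model of toluene in place of the gas phase moves the barrier, counted from the separated molecules, by 0.4 kcal/mol: the two values count as about the same. Then, at B3LYP-D3(BJ)/def2-SVP, in electronic energy, the SMD (solvation model based on density) continuum model of toluene in place of the gas phase moves the barrier, counted from the separated molecules, by 0.7 kcal/mol: the two values count as about the same.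

Where does the step lead? The ring closes to the triazole. The step has a reaction energy of -71.7 kcal/mol between the minima at the two ends of the path, in electronic energy at B3LYP-D3(BJ)/def2-SVP in the gas phase. The path ends with a reaction energy of -75.0 kcal/mol between the minima at the two ends of the path, in electronic energy at ωB97M-V/def2-TZVP//B3LYP-D3(BJ)/def2-SVP in the gas phase.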